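`[Rh+2:3]<-1<-2<-3<-4(<-[cH]5[cH-]1[cH]2[cH]4[cH]53)([O:2]C(C(C)(C)C)=[O:4])<-[n:5]1c2n(Cc3c(cccc3)F)nnc2c(NC)nc1-c1[cH:6]cccc1`

Across this step the fused triazole and pyrimidine core, its methylamino group and its fluorobenzyl arm stay untouched, and Rh3 keeps both N5 of the pyrimidine ring and O2 of the pivaloyl unit. The step is drawn here: `[Rh+2:3]<-1<-2<-3<-4(<-[cH]5[cH-]1[cH]2[cH]4[cH]53)([O:2]C(C(C)(C)C)=[O:4])<-[n:5]1c2n(Cc3c(cccc3)F)nnc2c(NC)nc1-c1[cH:6]cccc1>>[Rh+2:3]1<-2<-3<-4<-5(<-[O:2]=C([OH:4])C(C)(C)C)(<-[cH-]6[cH]2[cH]3[cH]4[cH]65)<-[n:5]2c(nc(NC)c3nnn(Cc4c(cccc4)F)c32)-c2cccc[c:6]21`. What happens here is a carbon-hydrogen cleavage at rhodium in which a bound carboxylate takes the hydrogen. By the drawing, Rh3-C6 and H6-O4 form, and C6-H6 breaks. A neural network potential named OrbMol v2 provided energies and coordinates. In the starting complex Rh3 bears cyclopentadienyl and pivalate. At the start C6 touches Rh3, though no bond is drawn. The whole is a singly charged cation, treated without a counterion. In the end form, a metallacycle runs through Rh3, N5, the ring carbon bearing the aryl group, the first aryl carbon and C6, while O4 is the hydroxyl oxygen of the acid and O2 its carbonyl oxygen.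

The forecaster worked from the kind of step, the drawing and a short note on the start, and no number. It placed a bare cyclopentadienyl ring, N5 and pivalate on the metal, with O4 turned toward H6, and took the aryl ring to be pre-organised in a side-on or agostic-type minimum, which left the cost of opening a chelate outside a barrier it judged modest. It reasoned that electron-rich pivalate was a good internal base, that cationic rhodium acidified C6-H6, and that an unsubstituted ring, donating less than a permethylated ring, further favoured a concerted electrophilic proton shift. For the overall energy it weighed the strain of pulling the aryl ring toward coplanarity with the fused heterocycle, which brought the fluorobenzyl-bearing triazole side nearer the metal fragment, against a strong new metal-carbon bond, the acid staying on through O2 and perhaps a weak contact from its hydroxyl. It judged the bonds broken and made to be roughly balanced, and it settled on near thermoneutrality, slightly downhill. For the saddle it pictured a fairly central shift with the metal-carbon bond almost formed, as was usual for such shifts, and with C6-H6 well stretched.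

The calculation gave the following geometry. At the outset Rh3-C6 is 2.51 Å, at the top 2.20 Å, at the finish 2.02 Å. For Rh3-C6 at the saddle the guess, 2.20 Å, equals what was computed. C6-H6 goes from 1.09 Å at the outset to 1.28 Å at the top. The guess for C6-H6 in the transition state, 1.35 Å, turned out 0.07 Å too long. At the top H6-O4 is 1.38 Å, at the finish 0.98 Å, and the angle C6-H6-O4 measures 166° at the top. Around the metal, the atoms that stay in place give these figures. Rh3-O2 is 2.03 Å at the outset, 2.07 Å at the top and 2.14 Å at the finish, and at the outset Rh3-N5 is 2.10 Å, at the top 2.11 Å, at the finish 2.13 Å. At the top the angle N5-Rh3-C6 is 77°, at the finish 79°, and the angle O2-Rh3-C6 is 101° at the top.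

OrbMol v2 approximates ωB97M-V/def2-TZVPD; a small network trained at this level on similar steps corrected its electronic energies. The electronic energies include no zero-point energy, while a hydrogen moves in this step. Gas-phase electronic energy is meant, counted from the starting minimum. The step costs a 4.7 kcal/mol barrier. The barrier is that of a single initial conformer. The barrier starts from the form with a free carboxylate arm, not from the chelate. The end lies 13.5 kcal/mol below the start, and the profile also gives 18.2 kcal/mol for the reverse step. On the barrier the forecaster gave 9.0 kcal/mol, which is 4.3 kcal/mol too high. On the end minus the start the forecaster named -2.0 kcal/mol, which is 11.5 kcal/mol too high.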